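Start with what hangs on the reacting atoms in `O=[C:2]1[CH:8]=[C:1](Cl)[C@@H:3]1C(F)F>>O=[C:2]=[CH:8]/[C:1](Cl)=[CH:3]\C(F)F`. On the left, C2 carries the carbonyl oxygen and C1 carries a chlorine. C8, which links those two carbons, carries a hydrogen. C3 carries a hydrogen and a difluoromethyl group, and it is the one stereocentre drawn in the molecule. The two fluorines sit on the unlabelled carbon attached to C3, and that carbon has a hydrogen of its own. The ring of the reactant has four carbons, C2, C8, C1 and C3, and its drawn carbon-carbon double bond is C8-C1. The step drawn here, read from left to right, is an electrocyclic ring opening of a cyclobutenone to a vinylketene.

Now go through the drawing bond by bond. C2-C3, the single bond between the carbonyl carbon and the carbon bearing the difluoromethyl group, breaks, and that opens the ring. It is the one bond that breaks, and no bond forms between atoms that were apart. The other three changes all lie within the carbon skeleton. C2-C8 rises to a double bond, and this makes the ketene unit: the oxygen, C2 and C8 are bonded in a row and joined by two double bonds. C1-C3 rises to a double bond. C8-C1 drops to a single bond.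

Read along the product from one end, and the chain runs from the oxygen through C2, C8 and C1 to C3, and on to the carbon with the two fluorines. No ring is left in it. Every group stays on the atom that carried it: the oxygen on C2, the hydrogen on C8, the chlorine on C1, and the hydrogen and the difluoromethyl group on C3. C1 is an alkene carbon on both sides of the arrow, double-bonded to C8 on the left and to C3 on the right. C3 goes from a stereocentre to an alkene carbon, and C2 goes from a carbonyl carbon to the central carbon of the ketene. One molecule goes in and one comes out, with the same atoms.

How far a bond has come means the share that it has made of its change in Wiberg bond order between the path's two ends; energies are electronic, at B3LYP-D3(BJ)/def2-SVP, in the gas phase, counted from the minimum at the reactant end of the path. This step's barrier is 24.4 kcal/mol and its reaction energy -0.9 kcal/mol. The saddle point has C2-C3 at 2.19 Å (bond order 0.35). At the saddle point the breaking bond has come 64% of its way; its class, 632 steps computed alike, has a median of 59%, with eight of ten from 56% to 63%: this step lies at the upper edge of that span, within a point of its end. Halved at the median of their reaction energies, -1.5 kcal/mol, these steps show a median of 58% at the saddle points of the half with the lower reaction energies and of 60% in the other half: in this class the bonds have come less far at the saddle points of the steps with the lower reaction energies; this step is of the half with the higher reaction energies. Three classes, computed alike and ordered by their median reaction energies, each with that median and, behind it, the median of how far the bonds have come at its saddle points: a 1,3-dipolar cycloaddition of a nitrile ylide to an alkyne, 46 steps: -91.5 kcal/mol, 16%; a hetero-Diels-Alder reaction of a heterodiene with an alkene, 165 steps: -29.0 kcal/mol, 35%; this step's class, 632 steps: -1.5 kcal/mol, 59%. On a next step of this step's class allow for 4 points to either side of the class's median: eight of ten or more of its steps lie within that; less far the lower that next step's reaction energy.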